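In `C[N:7]=[C:5]=[N:9]c1cccnc1.[O:8]=[CH:6][OH:10]>>C/[N:7]=[C:5](/[NH:9]c1cccnc1)[O:8][CH:6]=[O:10]`, three drawn bonds are at stake: N9-H10 and C5-O8 form, and O10-H10 breaks. C5 stands between N7 and N9; N7 bears the methyl group and N9 the pyridine ring. In the acid, O8 is the doubly bonded oxygen on C6 and O10 carries H10. Across the step, C6-O10 rises to a double bond, O8-C6 drops to a single bond, and N9-C5 drops to a single bond. The step drawn here, read from left to right, is an addition of a carboxylic acid to a carbodiimide over a ring of six, giving the O-acylisourea.

A sceptic asks three things before accepting any single figure for this step. How high does the saddle point stand? In which kind of energy is that height given? From which zero is it counted? Each question needs its own answer, and a height means nothing until its terms are fixed. We fix the setting, unless another is named: electronic energy, ωB97M-V/def2-TZVP//B3LYP-D3(BJ)/def2-SVP, the gas phase, with a barrier measured from the separated molecules. The calculation gives a barrier that comes to 7.3 kcal/mol in electronic energy above the separated molecules at ωB97M-V/def2-TZVP//B3LYP-D3(BJ)/def2-SVP in the gas phase.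

What happens once zero-point energy is included? The step then has a barrier that comes to 6.2 kcal/mol in electronic energy with zero-point energy above the separated molecules at ωB97M-V/def2-TZVP//B3LYP-D3(BJ)/def2-SVP in the gas phase. And in enthalpy? The saddle point carries a barrier that comes to 5.6 kcal/mol in enthalpy above the separated molecules at ωB97M-V/def2-TZVP//B3LYP-D3(BJ)/def2-SVP in the gas phase.

The free energy of activation is the difference in free energy between the saddle point and the starting point of the count, the quantity that governs how quickly a step runs. Taken harmonically, the step has a barrier that comes to 18.5 kcal/mol in free energy (harmonic, 1 atm) above the separated molecules at ωB97M-V/def2-TZVP//B3LYP-D3(BJ)/def2-SVP in the gas phase. Does the treatment of the low modes matter? The Grimme treatment gives a barrier that comes to 18.8 kcal/mol in free energy (low modes after Grimme, 1 atm) above the separated molecules at ωB97M-V/def2-TZVP//B3LYP-D3(BJ)/def2-SVP in the gas phase. What does the standard state do? The harmonic treatment now gives a barrier that comes to 16.7 kcal/mol in free energy (harmonic, 1 M) above the separated molecules at ωB97M-V/def2-TZVP//B3LYP-D3(BJ)/def2-SVP in the gas phase. The Grimme treatment gives a barrier that comes to 16.9 kcal/mol in free energy (low modes after Grimme, 1 M) above the separated molecules at ωB97M-V/def2-TZVP//B3LYP-D3(BJ)/def2-SVP in the gas phase.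

Every figure so far starts from the separated molecules. The two partners also form a complex, and that complex is a minimum of its own at the reactant end of the path. Counted from there, the step has a barrier that comes to 17.5 kcal/mol in electronic energy above the complex of the two partners at ωB97M-V/def2-TZVP//B3LYP-D3(BJ)/def2-SVP in the gas phase. The harmonic treatment gives a barrier that comes to 18.3 kcal/mol in free energy (harmonic, 1 M) above the complex of the two partners at ωB97M-V/def2-TZVP//B3LYP-D3(BJ)/def2-SVP in the gas phase.

How far apart do the two zeros lie? Counted from the complex of the two partners the barrier in electronic energy at B3LYP-D3(BJ)/def2-SVP in the gas phase is 13.9 kcal/mol higher than counted from the separated molecules. The depth of the complex is no sharp number here: in a double-zeta basis close partners borrow each other's basis functions, and that lowers both the complex and the transition state by a few kcal/mol against the separated molecules.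

Where does the step lead once the saddle point is passed? The path ends at `C/N=C(/Nc1cccnc1)OC=O`. The step shows a -5.7 kcal/mol reaction energy in electronic energy between the minima at the two ends of the path at ωB97M-V/def2-TZVP//B3LYP-D3(BJ)/def2-SVP in the gas phase. The calculation also finds a -5.4 kcal/mol reaction energy in electronic energy between the minima at the two ends of the path at B3LYP-D3(BJ)/def2-SVP in the gas phase.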